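`C[C@@H]1CC[CH2:3][N:2]([C:6](=[O:4])[c:5]2[nH]nc(Nc3ccc(Cl)cc3)[cH:1]2)[CH2:7]1`

The part that moves is the bond C6-N2, which ties the carbonyl carbon to the nitrogen of the six-membered ring, and your question was how much it costs to swing that ring about it. Here is the molecule: `C[C@@H]1CC[CH2:3][N:2]([C:6](=[O:4])[c:5]2[nH]nc(Nc3ccc(Cl)cc3)[cH:1]2)[CH2:7]1` The step is a rotation around the bond from carbon to nitrogen in a tertiary amide. On one end of the axis sit O4 and the pyrazole carbon C5; on the other sit the ring methylenes C3 and C7, with the methyl group one carbon beyond C7. The neural network potential OrbMol v2 provided the geometries and energies.

Given the structures, the kind of step and a remark on the starting form, and no number, the forecaster began from the partial double character of C6-N2, which came from the lone pair on N2 spreading into the carbonyl, and reasoned that turning broke that overlap. At the top it pictured N2 going pyramidal, its lone pair lying roughly in the carbonyl plane, and the axis stretching toward a nearly single bond. It judged the barrier lower than in a simple dialkyl acetamide, as the electron-rich pyrazole at C5 donated into the carbonyl and competed with N2 for it. It also held that the crowded ground state, where the ring carbons on N2 pressed against the heteroaryl group, gave up part of that strain on twisting, and that the gas phase took away the support a polar ground state gains from its surroundings. The pyrazole, it thought, could stay conjugated with the carbonyl at the top and gain a little there. As for the two ends, it saw them differing only in which ring methylene, C3 or C7, sat beside O4, and with the methyl group far from the amide plane it looked for almost no energy gap, with C7 perhaps marginally happier beside O4.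

The calculation then walked the ring around the axis. At the outset C3 stands on the side of O4, and at the finish C7 does. The torsion angle O4-C6-N2-C3 reads 67° at the top, against about 5° at the outset and about 165° at the finish. At the outset the torsion O4-C6-N2-C7 is about -170°, at the top -63°, at the finish about 0°. At the top C3 and C7 straddle the carbonyl plane and lean toward O4. C6-N2 measures 1.42 Å at the top, against 1.35 Å at the outset and 1.35 Å at the finish. The forecast of 1.45 Å for the axis at the transition state was 0.03 Å too long. At the top the total of the bond angles around N2 comes to about 340°; it is 360° at the outset and 359° at the finish. Only one of the two paths over the top was followed. At the top C6-O4 is 1.21 Å; it is 1.23 Å at the outset and 1.23 Å at the finish. The group joined through C6-C5 turns as well: the twist about C6-C5 (zero when flat) reads about 0° at the top, against about 30° at the outset and about 20° at the finish.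

Gas-phase electronic energy is meant, measured from the starting form, save where noted. Turning the amide demands a climb of 15.4 kcal/mol in electronic energy to the saddle point. One starting conformer underlies the barrier. On the barrier in electronic energy the forecaster said 14.0 kcal/mol, which is 1.4 kcal/mol too low. The same step carries a free energy barrier of 15.3 kcal/mol at 298 K and one atmosphere (low modes after Grimme). OrbMol v2 was built to copy ωB97M-V with def2-TZVPD. The calculation also gives 16.9 kcal/mol in electronic energy for the reverse step. Counted from the start, the final form is 1.5 kcal/mol lower in electronic energy. In free energy at 298 K the end lies at -1.2 kcal/mol against the start. On the end minus the start in electronic energy the forecaster said 0.1 kcal/mol, which is 1.6 kcal/mol too high.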